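A: Here is the step as drawn: `c1(OC)ccc([C@H]2[C@H]3c4ccccc4[C@@H](C2)[C@]2(C3)CC[N:1](CCC[CH2:7][Br:4])C2)cc1>>c1cc(OC)ccc1[C@@H]1C[C@H]2[C@]3(C[N+:1]4(CC3)[CH2:7]CCC4)C[C@@H]1c1ccccc21.[Br-:4]`. The forecaster thought that the lone pair of N1 should attack C7 from the back side and drive out bromide.

B: The drawing shows a displacement of bromide by an amine of the same chain, which closes a ring. The amine nitrogen of the reactant stands in a five-membered ring and bears a chain of four carbons with bromine on its terminal carbon. The product has a second five-membered ring on that nitrogen, a positive charge there, and a separate bromide ion. What did the forecaster make of that charge?

A: It reasoned that a neutral reactant gives a separated ion pair here, and that in the gas phase only the attraction within the pair and the polarisability of the large framework could ease the separation of charge.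

B: Which features would work the other way?

A: The forecaster reasoned that three features would ease the barrier: a fairly basic nitrogen, bromide as a good leaving group and an unhindered primary carbon at C7. It reasoned that closing the ring should cost little, and that the remote bridged framework and anisyl group should matter little. On those points the forecaster judged how high the barrier should be.

B: And the two changing bonds?

A: The forecaster reasoned that C7-Br4 should be strongly stretched at the saddle point because in the gas phase bromide must depart substantially. It expected N1-C7 to be well developed there, though longer than in the product.

B: Which numbers speak to all this?

A: OrbMol v2 (a neural network potential) supplied both geometries and energies. Gas-phase electronic energy is meant, measured from the starting minimum.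

B: How do the two sides of the step compare?

A: The computation shows a 1.4 kcal/mol reaction energy, from one end of the path to the other, the products staying together as an ion pair.

B: And how high is the climb?

A: The saddle point comes with a barrier of 25.5 kcal/mol. The blind guess of 23.0 kcal/mol for the barrier was 2.5 kcal/mol too low. The path was traced from one starting conformer.

B: What do the two bonds look like at that saddle point?

A: GFN2-xTB gave the Wiberg bond orders. The computed structure has a bond order of 0.35 for N1-C7 at the saddle point and a bond order of 0.54 for C7-Br4.

B: What about C7-Br4 in detail?

A: Computed, this bond shows a C7-Br4 length of 1.95 Å at the path's reactant end and C7-Br4 at 2.49 Å in the transition state. The guess of 2.60 Å for C7-Br4 ended up 0.11 Å too long.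

B: And N1-C7?

A: Here the pictures show an N1-C7 length of 1.51 Å in the path's last minimum and N1-C7 at 2.01 Å in the transition state. The guess of 2.10 Å for N1-C7 turned out 0.09 Å too long. The potential stands in for ωB97M-V in def2-TZVPD. The reaction energy is uphill only because nothing solvates the ions in the gas phase: in a polar solvent such a ring closure runs downhill, to the ammonium salt.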